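The bonds to be made and broken can be read from the drawn reaction, `N(c1ccccc1)c1[c:7]([O-:4])c2ccccc2cc1.[CH3:9][Br:6]>>c1cc2[c:7](c(Nc3ccccc3)ccc2cc1)[O:4][CH3:9].[Br-:6]`: O4-C9 forms and C9-Br6 breaks. The change drawn is a halide displacement at carbon by an aryloxide. In the substrate, O4 bears a formal negative charge and is bonded to the ring carbon C7, which belongs to a system of two fused six-membered rings. The ring carbon next to C7 carries a nitrogen, and this nitrogen bears a hydrogen and a phenyl ring. The other reacting centre is plainer: C9 is a methyl carbon with three hydrogens and Br6 as its substituents. In the product, O4 is bonded to both C7 and C9, and Br6 stands apart as bromide. The formal negative charge sits on O4 in the reactants and on Br6 in the products.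

Two questions about the structures and the energy are open at this stage. What do the two reacting bonds look like at the saddle point, where neither the reactants nor the products are drawn? And what is the barrier? The calculation supplies a reference length for each of the two bonds: a C9-Br6 distance of 1.95 Å at the path's start and an O4-C9 distance of 1.44 Å at the product end. Beside these stands the third structure, with 2.01 Å for O4-C9 and 2.37 Å for C9-Br6 in the transition structure.

Lengths alone leave open how the bonding is shared out in that structure, and here a convention is needed: Wiberg bond orders and charges are from GFN2-xTB. The computation yields an O4-C9 bond order of 0.34 in the transition structure and a C9-Br6 bond order of 0.56. What of the other bond at O4, the one to the ring? The same structure has an O4-C7 bond order of 1.33. Which partner gives up charge to the other? In the calculation, the substrate has given up charge at the saddle point, and the bromomethane has taken up charge at the transition state.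

The energy remains, and one convention covers it: gas-phase free energy (Grimme's treatment of low modes, 1 atm and 298 K) is meant, counted from the complex of the two partners, where nothing else is named. Both geometries and energies are those of a neural network potential named OrbMol v2. For this step, the calculation arrives at a barrier that comes to 17.1 kcal/mol. The barrier comes from one initial conformer. The potential mimics ωB97M-V with def2-TZVPD.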